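`CC(C)(C)OC[C:7]#[CH:6].C[S:1][OH:2]>>CC(C)(C)OC/[CH:7]=[CH:6]/[S@:1](C)=[O:2]`

`CC(C)OC[C:7]#[CH:6].C[S:1][OH:2]>>CC(C)OC/[CH:7]=[CH:6]/[S@@:1](C)=[O:2]`

Each of the two reactions drawn here, read from left to right, is a syn addition of a sulfenic acid to an alkyne over five centres, giving the vinyl sulfoxide.

One methyl group is the change. The tert-butoxy member carries three methyl groups on the carbon bound to the ether oxygen; the isopropoxy member carries two methyl groups and a hydrogen on that carbon. Everything else in the two drawings is the same, except for the configuration drawn at S1 in the products, which is arbitrary: each reaction gives both enantiomers. Each alkyne is a terminal one: C6 is the end carbon and holds a hydrogen, C7 is bonded to a methylene carbon, and that methylene carbon bears the ether oxygen. The partner in both is the same sulfenic acid, with a methyl group on S1, S1 bonded to O2 and O2 bonded to H2. Two bonds form, C7-H2 and C6-S1, and one breaks, O2-H2. The C7-C6 triple bond stands as a double bond in the product, and so does the S1-O2 single bond. The changed group sits on no atom that gains or loses a bond: it is the alkyl part of the ether, beyond the oxygen, and the methylene carbon lies between that oxygen and C7. Each product is an alkene with the former H2 on C7 and S1 on C6; S1 holds its methyl group and O2 as the sulfoxide, and the methylene carbon on C7 stands trans to S1 across the double bond.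

For either member a barrier is the height above the separated molecules; the geometries come from B3LYP-D3(BJ)/def2-SVP for both kinds of energy, the harmonic frequencies from the same level; a gap is called only where it is larger than 1.0 kcal/mol; the barriers are told at B3LYP-D3(BJ)/def2-SVP, in the gas phase, all of them; a zero-point-corrected energy holds the electronic energy and the zero-point energy of the harmonic vibrations.

The tert-butoxy member's barrier stands at 6.3 kcal/mol and the isopropoxy member's at 7.5 kcal/mol in electronic energy, a gap of 1.2 kcal/mol with the tert-butoxy member as the lower.

In the zero-point-corrected energy one finds a barrier of 5.2 kcal/mol for the tert-butoxy member and of 6.2 kcal/mol for the isopropoxy member; with 1.0 kcal/mol between the two, the barriers are too close to call.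

Going from electronic energy to the zero-point-corrected energy, the barrier of the tert-butoxy member moves by -1.1 kcal/mol, that of the isopropoxy member by -1.3 kcal/mol; the gap between the two, counted as the isopropoxy member's barrier less the tert-butoxy member's, changes from +1.2 kcal/mol to +1.0 kcal/mol, by 0.2 kcal/mol.

With 208 pairs of 166 reactions of this class counted, the sizes of the moves have these medians: 1.3 kcal/mol for a barrier, 0.2 kcal/mol for a gap; for eight of ten gaps the move is 0.4 kcal/mol or less; counted over the 96 pairs whose gap is called in electronic energy: the same order in the zero-point-corrected energy in 91, the other order in none, too close to call in 5; this pair is one of those counted.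

Turning to a further pair of the class, carry the gap over from electronic energy to the zero-point-corrected energy unchanged and allow 0.4 kcal/mol, which covers eight cases of ten; a single barrier is another matter: its median move, 1.3 kcal/mol, is at least twice the gap's, 0.2 kcal/mol; what is counted is how the change of the kind of energy carries through a pair, not the error of the harmonic treatment.

Here the gap moves by 0.2 kcal/mol and so lies within the 0.4 kcal/mol that eight of ten keep; the order of the two is called in electronic energy and too close to call in the zero-point-corrected energy.

How often such an estimate holds was counted on some computed cases of the class; for further cases it may hold less often.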